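`c1csc(/[CH:1]=[CH:7]/[CH:5]=[CH2:2])c1.COC(=O)C[CH:3]=[O:8]`

Look at the structures before anything else. A thiophene ring sits on C1, at one end of the four-carbon chain C1, C7, C5, C2, and C2 is a bare methylene end. In the other partner, C3 carries a hydrogen and a double bond to O8, and a methylene group links C3 to the ester group. Here is the step as drawn: `c1csc(/[CH:1]=[CH:7]/[CH:5]=[CH2:2])c1.COC(=O)C[CH:3]=[O:8]>>COC(=O)C[C@H:3]1[C@@H:1](c2cccs2)[CH:7]=[CH:5][CH2:2][O:8]1`. The step drawn here, read from left to right, is a hetero-Diels-Alder reaction of a diene with a heterodienophile.

What must change? C1-C3 forms and C2-O8 forms, so a six-membered ring closes. C3-O8 drops to a single bond, as do C1-C7 and C5-C2, while C7-C5 rises to a double bond. The path runs through an endo transition state.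

How high would you put the barrier from the structures alone? The forecaster reasoned that a carbonyl group would be a poor pi partner, so an uncatalysed aldehyde cycloaddition should be sluggish. It expected the thiophene ring to lower the barrier against a plain diene, and it thought the ester-bearing methylene group would keep the carbonyl somewhat activated.

And the energy of reaction? The forecaster reasoned that two pi bonds would be traded for two sigma bonds. It expected the strong carbonyl pi bond to make the step less exothermic than an all-carbon case. It also expected the product to give up conjugation between diene and thiophene, and it mistakenly thought part of that would be recovered through the remaining alkene, which the saturated C1 in fact cuts off from the thiophene.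

Now for the calculation, starting with one convention: unless the sentence names something else, read every energy as electronic energy at ωB97M-V/def2-TZVP on geometries from B3LYP-D3(BJ)/def2-SVP in the gas phase and every barrier as measured from the separated molecules. On that footing the transition state stands at a 25.4 kcal/mol barrier in electronic energy above the separated molecules at ωB97M-V/def2-TZVP//B3LYP-D3(BJ)/def2-SVP in the gas phase. The blind forecast of 25.0 kcal/mol for the barrier in electronic energy above the separated molecules at ωB97M-V/def2-TZVP//B3LYP-D3(BJ)/def2-SVP in the gas phase came out 0.4 kcal/mol too low, which counts as a hit.

Is that the only number you can call the barrier? Put in zero-point energy and you reach a 27.7 kcal/mol barrier in electronic energy with zero-point energy above the separated molecules at ωB97M-V/def2-TZVP//B3LYP-D3(BJ)/def2-SVP in the gas phase. Enthalpy gives a 26.7 kcal/mol barrier in enthalpy above the separated molecules at ωB97M-V/def2-TZVP//B3LYP-D3(BJ)/def2-SVP in the gas phase.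

The free energy of activation is the free-energy gap between the transition state and the reactants in their standard state, the quantity that enters the rate. Here you meet a 41.2 kcal/mol barrier in free energy (harmonic, 1 atm) above the separated molecules at ωB97M-V/def2-TZVP//B3LYP-D3(BJ)/def2-SVP in the gas phase. Treat the low modes differently and you get a 42.3 kcal/mol barrier in free energy (low modes after Grimme, 1 atm) above the separated molecules at ωB97M-V/def2-TZVP//B3LYP-D3(BJ)/def2-SVP in the gas phase. Change the standard state and the harmonic value becomes a 39.3 kcal/mol barrier in free energy (harmonic, 1 M) above the separated molecules at ωB97M-V/def2-TZVP//B3LYP-D3(BJ)/def2-SVP in the gas phase. Make both changes and you land on a 40.4 kcal/mol barrier in free energy (low modes after Grimme, 1 M) above the separated molecules at ωB97M-V/def2-TZVP//B3LYP-D3(BJ)/def2-SVP in the gas phase.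

Where does the step lead? The path ends with a reaction energy that comes to -20.4 kcal/mol in electronic energy between the minima at the two ends of the path at ωB97M-V/def2-TZVP//B3LYP-D3(BJ)/def2-SVP in the gas phase. The same two minima give a reaction energy that comes to -16.0 kcal/mol in electronic energy between the minima at the two ends of the path at B3LYP-D3(BJ)/def2-SVP in the gas phase. The two sides also show a reaction energy that comes to -27.6 kcal/mol in electronic energy between the separate, relaxed molecules of the two sides at ωB97M-V/def2-TZVP//B3LYP-D3(BJ)/def2-SVP in the gas phase. The blind forecast of -17.0 kcal/mol for the reaction energy in electronic energy between the separate, relaxed molecules of the two sides at ωB97M-V/def2-TZVP//B3LYP-D3(BJ)/def2-SVP in the gas phase came out 10.6 kcal/mol too high.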